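`[N-:1]=[N+:5]=[O:9].c1cncc(C[C:8]#[CH:4])c1`

C8 bears a methylene group that ties it to a pyridine ring, and C4 bears a hydrogen. Nitrous oxide offers N1 at one end and O9 at the other, with N5 between them. The step as drawn runs `[N-:1]=[N+:5]=[O:9].c1cncc(C[C:8]#[CH:4])c1>>c1cncc(C[c:8]2[n:1][n:5][o:9][cH:4]2)c1`. The step drawn here, read from left to right, is a 1,3-dipolar cycloaddition of nitrous oxide to an alkyne. The new bonds are O9-C4 and N1-C8. The drawn product holds a new five-membered ring.

The forecaster reasoned that nitrous oxide is a poor dipole with low-lying frontier orbitals. It reasoned that breaking up the linear pi system of the dipole should cost a great deal. The forecaster judged the pyridine ring to be insulated by the methylene group. It concluded that the dipole should set the height of the barrier. Two new sigma bonds in place of the triple bond and the dipole's pi bonds should release energy. The weak nitrogen-oxygen bond of the ring should offset part of that gain.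

From here on, unless the sentence names something else, read every energy as electronic energy at ωB97M-V/def2-TZVP on geometries from B3LYP-D3(BJ)/def2-SVP in the gas phase and every barrier as measured from the separated molecules. The calculation gives a barrier of 28.9 kcal/mol above the separated molecules, in electronic energy at ωB97M-V/def2-TZVP//B3LYP-D3(BJ)/def2-SVP in the gas phase. Concerning the height of the climb, the blind forecast of 35.0 kcal/mol for the barrier in electronic energy above the separated molecules at ωB97M-V/def2-TZVP//B3LYP-D3(BJ)/def2-SVP in the gas phase proved 6.1 kcal/mol too high.

One saddle point can be quoted in several kinds of energy. Next in line stands a barrier of 29.5 kcal/mol above the separated molecules, in electronic energy with zero-point energy at ωB97M-V/def2-TZVP//B3LYP-D3(BJ)/def2-SVP in the gas phase. The enthalpy of activation is the enthalpy difference between the saddle point and the starting molecules, which adds zero-point and thermal terms and pressure-volume work to the electronic energy. Its value is a barrier of 28.9 kcal/mol above the separated molecules, in enthalpy at ωB97M-V/def2-TZVP//B3LYP-D3(BJ)/def2-SVP in the gas phase. The next kind of energy yields a barrier of 39.6 kcal/mol above the separated molecules, in free energy (harmonic, 1 atm) at ωB97M-V/def2-TZVP//B3LYP-D3(BJ)/def2-SVP in the gas phase. Another treatment of the low modes yields a barrier of 40.4 kcal/mol above the separated molecules, in free energy (low modes after Grimme, 1 atm) at ωB97M-V/def2-TZVP//B3LYP-D3(BJ)/def2-SVP in the gas phase. A change of standard state yields a barrier of 37.7 kcal/mol above the separated molecules, in free energy (harmonic, 1 M) at ωB97M-V/def2-TZVP//B3LYP-D3(BJ)/def2-SVP in the gas phase. Applying both treatments yields a barrier of 38.5 kcal/mol above the separated molecules, in free energy (low modes after Grimme, 1 M) at ωB97M-V/def2-TZVP//B3LYP-D3(BJ)/def2-SVP in the gas phase.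

The count can also start elsewhere, since the two partners meet in a complex at the reactant end of the path. From that minimum the calculation has a barrier of 31.5 kcal/mol above the complex of the two partners, in electronic energy at ωB97M-V/def2-TZVP//B3LYP-D3(BJ)/def2-SVP in the gas phase. The same minimum also serves for a barrier of 33.8 kcal/mol above the complex of the two partners, in free energy (low modes after Grimme, 1 M) at ωB97M-V/def2-TZVP//B3LYP-D3(BJ)/def2-SVP in the gas phase. Counted from the complex of the two partners the barrier in electronic energy at B3LYP-D3(BJ)/def2-SVP in the gas phase is 3.8 kcal/mol higher than counted from the separated molecules. The depth of the complex is no sharp number here: in a double-zeta basis close partners borrow each other's basis functions, and that lowers both the complex and the transition state by a few kcal/mol against the separated molecules.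

The step ends with a reaction energy that comes to -45.2 kcal/mol between the separate, relaxed molecules of the two sides, in electronic energy at ωB97M-V/def2-TZVP//B3LYP-D3(BJ)/def2-SVP in the gas phase. The blind forecast of -25.0 kcal/mol for the reaction energy in electronic energy between the separate, relaxed molecules of the two sides at ωB97M-V/def2-TZVP//B3LYP-D3(BJ)/def2-SVP in the gas phase proved 20.2 kcal/mol too high. The path has a reaction energy that comes to -42.9 kcal/mol between the minima at the two ends of the path, in electronic energy at ωB97M-V/def2-TZVP//B3LYP-D3(BJ)/def2-SVP in the gas phase. The path also has a reaction energy that comes to -41.0 kcal/mol between the minima at the two ends of the path, in electronic energy at B3LYP-D3(BJ)/def2-SVP in the gas phase.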